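`C1CC1[N+:2](=[CH2:7])[O-:8].N#C/[CH:3]=[CH:9]\C#N`

Start with the ring of five atoms in which the bonds change, C7, N2, O8, C9 and C3, in the step as drawn: `C1CC1[N+:2](=[CH2:7])[O-:8].N#C/[CH:3]=[CH:9]\C#N>>N#C[C@@H:3]1[CH2:7][N:2](C2CC2)[O:8][C@@H:9]1C#N`. As drawn, from left to right, this step is a 1,3-dipolar cycloaddition of a nitrone to an alkene. Read the labels and you can see what has to happen. On the left, N2 carries a cyclopropyl group, is doubly bonded to the methylene carbon C7 and holds the oxygen O8. On the right, C3 and C9 are the two alkene carbons, each with a cyano group. Two bonds form, C7-C3 and O8-C9, and a ring closes. C7-N2 drops to a single bond, and C3-C9 drops to a single bond. The transition state in this calculation is exo.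

How high is the climb to that saddle point? And when you quote the barrier, which number do you mean? Let us go through it one kind of energy at a time. We need a convention to begin with: what follows is electronic energy at ωB97M-V/def2-TZVP on geometries from B3LYP-D3(BJ)/def2-SVP in the gas phase, with each barrier counted from the separated molecules, wherever nothing else is named. On that footing, the calculation finds a barrier that comes to 8.0 kcal/mol above the separated molecules, in electronic energy at ωB97M-V/def2-TZVP//B3LYP-D3(BJ)/def2-SVP in the gas phase.

Now leave the bare electronic energy behind. What does the zero-point term do? You get a barrier that comes to 9.4 kcal/mol above the separated molecules, in electronic energy with zero-point energy at ωB97M-V/def2-TZVP//B3LYP-D3(BJ)/def2-SVP in the gas phase. And the step to enthalpy? Here the saddle point has a barrier that comes to 8.9 kcal/mol above the separated molecules, in enthalpy at ωB97M-V/def2-TZVP//B3LYP-D3(BJ)/def2-SVP in the gas phase.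

Next comes the activation term that stands in the exponent of the rate equation at a given temperature. The harmonic treatment gives a barrier that comes to 21.6 kcal/mol above the separated molecules, in free energy (harmonic, 1 atm) at ωB97M-V/def2-TZVP//B3LYP-D3(BJ)/def2-SVP in the gas phase. What about the low modes? Handled separately, they bring a barrier that comes to 22.3 kcal/mol above the separated molecules, in free energy (low modes after Grimme, 1 atm) at ωB97M-V/def2-TZVP//B3LYP-D3(BJ)/def2-SVP in the gas phase.

Last is the standard state. Change it, and the harmonic treatment gives a barrier that comes to 19.7 kcal/mol above the separated molecules, in free energy (harmonic, 1 M) at ωB97M-V/def2-TZVP//B3LYP-D3(BJ)/def2-SVP in the gas phase. With the low modes handled separately, you arrive at a barrier that comes to 20.4 kcal/mol above the separated molecules, in free energy (low modes after Grimme, 1 M) at ωB97M-V/def2-TZVP//B3LYP-D3(BJ)/def2-SVP in the gas phase.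

Where does the step lead? The step has a reaction energy that comes to -19.6 kcal/mol between the minima at the two ends of the path, in electronic energy at ωB97M-V/def2-TZVP//B3LYP-D3(BJ)/def2-SVP in the gas phase. The path carries a reaction energy that comes to -11.7 kcal/mol between the minima at the two ends of the path, in electronic energy at B3LYP-D3(BJ)/def2-SVP in the gas phase.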